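Start with what you can read off the drawing: `COC(=O)[c:7]1o[cH:9][cH:6][cH:1]1.COC(=O)OC[CH:5]=[O:8]>>COC(=O)OC[C@@H:5]1[C@@:7]2(C(=O)OC)O[C@H:9]([CH:6]=[CH:1]2)[O:8]1`. On the left, C7 belongs to the five-membered ring, sits next to the ring oxygen and carries the methyl ester group. C9 stands on the other side of that ring oxygen and carries a hydrogen. In the second molecule, C5 is the aldehyde carbon, double-bonded to O8, and it carries a methylene group that leads through an oxygen to the methyl carbonate group. What has to happen? C7-C5 forms and C9-O8 forms. In the product, C5-O8 drops to a single bond, C7-C1 drops to a single bond, C6-C9 drops to a single bond, and C1-C6 rises to a double bond.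

The step drawn here, read from left to right, is a hetero-Diels-Alder reaction of a diene with a heterodienophile.

At the saddle point the reacting atoms form a ring of six atoms, and the shape is endo. That saddle point and the minima on both sides were optimised at B3LYP-D3(BJ)/def2-SVP, in gas phase. Every other level here is a single point on those same geometries. So you hold the structures fixed and change the way the energy is evaluated. How high is the barrier, and how far does that number differ from level to level? Before any number, one convention: unless something else is named, an energy here is an electronic energy at B3LYP-D3(BJ)/def2-SVP in the gas phase and a barrier is counted from the separated molecules.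

Take the shifts before the barriers. What happens if you keep the basis set and leave off the correction? In electronic energy in the gas phase, the change from B3LYP-D3(BJ)/def2-SVP to B3LYP/def2-SVP//B3LYP-D3(BJ)/def2-SVP raises the barrier, counted from the separated molecules, by 10.2 kcal/mol. And if you keep the functional and change the basis set? In electronic energy in the gas phase, the change from B3LYP-D3(BJ)/def2-SVP to B3LYP-D3(BJ)/def2-TZVP//B3LYP-D3(BJ)/def2-SVP raises the barrier, counted from the separated molecules, by 5.9 kcal/mol. Now try a level that differs in both functional and basis set. In electronic energy in the gas phase, the change from B3LYP-D3(BJ)/def2-SVP to M06-2X/6-31G(d)//B3LYP-D3(BJ)/def2-SVP lowers the barrier, counted from the separated molecules, by 1.6 kcal/mol. And what about another functional on the original basis set? In electronic energy in the gas phase, the change from B3LYP-D3(BJ)/def2-SVP to PBE0-D3(BJ)/def2-SVP//B3LYP-D3(BJ)/def2-SVP lowers the barrier, counted from the separated molecules, by 3.5 kcal/mol.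

Now for the barriers themselves, in the same order, with the geometry's own level at the head of the row. The step starts with a barrier that comes to 18.3 kcal/mol in electronic energy above the separated molecules at B3LYP-D3(BJ)/def2-SVP in the gas phase. Next in line stands a barrier that comes to 28.5 kcal/mol in electronic energy above the separated molecules at B3LYP/def2-SVP//B3LYP-D3(BJ)/def2-SVP in the gas phase. The change of basis set brings you to a barrier that comes to 24.2 kcal/mol in electronic energy above the separated molecules at B3LYP-D3(BJ)/def2-TZVP//B3LYP-D3(BJ)/def2-SVP in the gas phase. Then you have a barrier that comes to 16.7 kcal/mol in electronic energy above the separated molecules at M06-2X/6-31G(d)//B3LYP-D3(BJ)/def2-SVP in the gas phase, and the row closes with a barrier that comes to 14.8 kcal/mol in electronic energy above the separated molecules at PBE0-D3(BJ)/def2-SVP//B3LYP-D3(BJ)/def2-SVP in the gas phase.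

What about the far end of the path, the product against the separated molecules? Keep the same order of levels. The row opens with a 4.6 kcal/mol reaction energy in electronic energy between the separate, relaxed molecules of the two sides at B3LYP-D3(BJ)/def2-SVP in the gas phase. Next in line stands a 15.1 kcal/mol reaction energy in electronic energy between the separate, relaxed molecules of the two sides at B3LYP/def2-SVP//B3LYP-D3(BJ)/def2-SVP in the gas phase. The change of basis set brings you to an 11.2 kcal/mol reaction energy in electronic energy between the separate, relaxed molecules of the two sides at B3LYP-D3(BJ)/def2-TZVP//B3LYP-D3(BJ)/def2-SVP in the gas phase. Then you have a -2.6 kcal/mol reaction energy in electronic energy between the separate, relaxed molecules of the two sides at M06-2X/6-31G(d)//B3LYP-D3(BJ)/def2-SVP in the gas phase, and the row closes with a -2.3 kcal/mol reaction energy in electronic energy between the separate, relaxed molecules of the two sides at PBE0-D3(BJ)/def2-SVP//B3LYP-D3(BJ)/def2-SVP in the gas phase. Outside that comparison, ωB97M-V/def2-TZVP, which benchmarks usually find more accurate, gives this step a barrier of 20.2 kcal/mol and a reaction energy of +0.9 kcal/mol on the same geometries.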